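`C/[N:8]=[C:3](\C(F)(F)F)[O:4][c:7]1ccccc1>>C[N:8]([C:3](C(F)(F)F)=[O:4])[c:7]1ccccc1`

`CCC/[C:3](=[N:8]\C)[O:4][c:7]1ccccc1>>CCC[C:3]([N:8](C)[c:7]1ccccc1)=[O:4]`

Read from left to right, both reactions drawn here are of one class: each is a Chapman rearrangement.

Both reactions share one core. Each starts from a phenyl imidate: the central carbon C3 holds a double bond to the nitrogen N8 and a single bond to the oxygen O4, O4 carries a phenyl ring through its ring carbon C7, and N8 carries a methyl group. In both, the phenyl ring ends up on nitrogen instead of oxygen: the new bond C7-N8 forms and C7-O4 breaks in the same step. Meanwhile C3-N8 drops to a single bond and O4-C3 rises to a double bond. The one group that differs stands on C3: the trifluoromethyl member has a trifluoromethyl group there, and the propyl member has an unbranched chain of three carbons. C3 is an end of neither C7-N8 nor C7-O4, but it is bonded directly to O4 and N8, the atoms where those two bonds break and form. The changed group therefore sits one atom away from the reacting atoms. Each product is a tertiary amide, with O4 as the carbonyl oxygen on C3 and with methyl and phenyl on N8. The trifluoromethyl member gives the trifluoroacetyl amide, and the propyl member gives the butanoyl amide.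

Which barrier is the lower is said only for gaps over 1.0 kcal/mol; the barriers are told at B3LYP-D3(BJ)/def2-SVP, in the gas phase, all of them; no structure is optimised anew for the other kind of energy: geometries and harmonic frequencies are those of B3LYP-D3(BJ)/def2-SVP; either member's barrier starts from the reactant at its lowest located minimum; a zero-point-corrected energy holds the electronic energy and the zero-point energy of the harmonic vibrations.

In electronic energy the barrier is 43.7 kcal/mol for the trifluoromethyl member and 40.9 kcal/mol for the propyl member; the gap is 2.8 kcal/mol, and the lower barrier is the propyl member's.

In the zero-point-corrected energy, the trifluoromethyl member has a barrier of 41.9 kcal/mol and the propyl member one of 39.0 kcal/mol, a gap of 2.9 kcal/mol with the propyl member as the lower.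

Going from electronic energy to the zero-point-corrected energy, the barrier of the trifluoromethyl member moves by -1.8 kcal/mol, that of the propyl member by -1.9 kcal/mol: the gap (the propyl member's barrier less the trifluoromethyl member's) goes from -2.8 kcal/mol to -2.9 kcal/mol and so moves by 0.1 kcal/mol.

Taking the counted pairs of the class together, 178 pairs of 132 reactions, the same change of the kind of energy moves a barrier by 1.6 kcal/mol in the median and a pair's gap by 0.2 kcal/mol, sizes without sign; eight of ten gaps move by 0.3 kcal/mol or less; where the gap is called in electronic energy, in 99 pairs, the order holds in the zero-point-corrected energy in 86, turns in none and is too close to call in 13; this pair is one of those counted.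

As for a further pair of this class, the gap in the zero-point-corrected energy is estimated as the gap in electronic energy, plus or minus 0.3 kcal/mol in eight cases of ten; a single barrier is another matter: its median move, 1.6 kcal/mol, is at least twice the gap's, 0.2 kcal/mol; how true the harmonic treatment is lies outside these numbers.

With 0.1 kcal/mol, the move of this pair's gap lies within the 0.3 kcal/mol that eight of ten keep; and the order stands: the lower barrier is the propyl member's in electronic energy and in the zero-point-corrected energy.

How often such an estimate holds was counted on some computed cases of the class; for further cases it may hold less often.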